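What could the forecaster see, and what was hidden from it? It saw the two drawn reactants, `C/[CH:6]=[CH:8]/O` and `C/[CH:3]=[CH:4]\O`, the product `C[CH:3]1[CH:4](O)[CH:6](C)[CH:8]1O`, and the list of bonds that change. It saw no number of any calculation. You can read the same things off the drawings yourself. Each reactant holds one carbon-carbon double bond, with a methyl group on one of its carbons and a hydroxyl group on the other. In the first reactant C6 bears the methyl group and C8 the hydroxyl group. In the second, C3 bears the methyl group and C4 the hydroxyl group. Between reactants and product C4-C6 forms and C3-C8 forms, so a ring of four carbons closes. In the product C4-C3 drops to a single bond, and C8-C6 drops to a single bond as well. Around the ring, methyl and hydroxyl groups alternate.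

How did the forecaster reason from there? It reasoned that two double bonds joining across a four-membered ring would overlap poorly. The forecaster argued that both pi bonds would have to be largely broken before the new single bonds were well established, and that the barrier should therefore be high. The forecaster thought the hydroxyl groups would polarise each reactant, and it reasoned that the pairing of unlike ends would soften the barrier somewhat. On the lengths, the forecaster judged that the two new bonds would be nearly equivalent, because each joins a methyl-bearing carbon to a hydroxyl-bearing carbon. It expected C3-C8 to be slightly the longer of the two. The forecaster pictured substantial pyramidalisation and partial bond formation at the saddle point, so it expected a central transition state.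

Now set the pictures side by side. How long are the new bonds at the saddle point? The calculation gives C4-C6 at 2.14 Å and C3-C8 at 2.18 Å at the transition state. Before you look at how much bonding that is, one definition: by bond order is meant the Wiberg bond order in the IAO basis, by charge the IAO charge, at B3LYP-D3(BJ)/def2-SVP on the data set's geometries. For the new bonds the calculation gives a C4-C6 bond order of 0.34 at the transition state and a C3-C8 bond order of 0.31. The two former double bonds show a C4-C3 bond order of 1.17 and a C8-C6 bond order of 1.18. On how far the ring closure has come: the two forming bonds have made 34% of their change in bond order on average. On the two new bonds against each other: C4-C6 and C3-C8 are about equally far along at the transition state.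

How high is the saddle point? A convention comes before any energy: barriers are counted from the separate reactants, each as the data set optimised it on its own; unless something else is named they are given in electronic energy, in the gas phase, at B3LYP-D3/TZVP. The RGD1 data set gives the energies, at B3LYP-D3/TZVP; ours, on the set's geometries, are the bond orders and charges, at B3LYP-D3(BJ)/def2-SVP; the set assigned the saddle point to this reaction with a trained classifier, and it reports no path followed from it at a DFT level. For the forward direction the calculation gives a barrier of 65.8 kcal/mol in electronic energy at B3LYP-D3/TZVP in the gas phase (above the separate reactants, each as the data set optimised it on its own). For the step as a whole it gives a -15.6 kcal/mol reaction energy in electronic energy at B3LYP-D3/TZVP in the gas phase (between the molecules of the two sides, each as the data set optimised it on its own). For the way back, from the cyclobutane, it gives a reverse barrier of 81.4 kcal/mol in electronic energy at B3LYP-D3/TZVP in the gas phase (above the product as the data set optimised it on its own).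

That leaves the verdicts, item by item. On one new bond: the blind forecast of 2.20 Å for C4-C6 at the transition state was 0.06 Å too long, which counts as a hit. On the other: the forecast of 2.22 Å for C3-C8 was 0.04 Å too long, which counts as a hit. On the look of the saddle point: the blind forecast that the transition state would be central does not hold: the transition state is early. On the barrier: the blind forecast of 40.0 kcal/mol for the barrier in electronic energy at B3LYP-D3/TZVP in the gas phase (above the separate reactants, each as the data set optimised it on its own) was 25.8 kcal/mol too low.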